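Start with the drawing, `COB(OC)[C@@H]1C[C@@H:6]2[C:2](=O)[O:3][C@H:4]1[CH:8]=[CH:9]2>>O=[C:2]=[O:3].COB(OC)[C@@H]1C[CH:6]=[CH:9][CH:8]=[CH:4]1`: bridgehead C4 bears one hydrogen and the ring oxygen O3, and its neighbour is the ring carbon that carries the dimethoxyboryl group; bridgehead C6 bears one hydrogen and the carbonyl carbon C2, and its neighbour on that side is a ring methylene. As drawn, from left to right, this step is a retro-Diels-Alder loss of carbon dioxide from the bicyclic adduct of a 2-pyrone and an alkene. Three bridges join C4 and C6 in the reactant: the lactone link of C2 and O3, with its carbonyl oxygen on C2; the alkene of C8 and C9, each with one hydrogen; and the two saturated carbons, the methylene and the boron-bearing carbon. Boron holds two methoxy groups. C6-C2 breaks and C4-O3 breaks, which frees the lactone link as carbon dioxide, and O3-C2 rises to a double bond. The six-carbon ring that remains is a diene with C4 and C6 as its end carbons: C6-C9 rises to a double bond, C8-C4 rises to a double bond, and C9-C8 drops to a single bond. Measured from the reactant at its lowest located minimum, the two barriers share one level, B3LYP-D3(BJ)/def2-SVP in the gas phase, which also gave geometries and harmonic frequencies; in this class one molecule passes through the saddle point. Zero-point energy is what a molecule's vibrations keep at absolute zero; a barrier takes in its change from starting point to saddle point. This step's barrier is 30.7 kcal/mol in electronic energy and 28.0 kcal/mol with zero-point energy: a correction of -2.7 kcal/mol. Over 413 counted steps of the class: a median correction of -2.6 kcal/mol, -2.7 kcal/mol to -2.4 kcal/mol for four in five; this step's correction lies at the lower end of that range. An estimate for a further step of the class: its electronic barrier with 2.6 kcal/mol taken off, give or take 0.2 kcal/mol; at least four counted steps in five bear that out. 30.7 kcal/mol less 2.6 kcal/mol leaves 28.1 kcal/mol; computed: 28.0 kcal/mol; the gap, 0.1 kcal/mol, lies inside the margin. With the geometries unchanged, a better level, ωB97M-V/def2-TZVP, gives this step an electronic barrier of 38.0 kcal/mol.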